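`CO/N=C1\[C@H]2CCC[C@@H]1[C@H](c1ccccc1Br)[N@@+:4]([CH2:5][CH:1]=[CH2:9])([O-:8])[C@@H]2c1ccccc1Br`

To the forecaster, the first thing in this drawing was the charge separation between N4 and O8: `CO/N=C1\[C@H]2CCC[C@@H]1[C@H](c1ccccc1Br)[N@@+:4]([CH2:5][CH:1]=[CH2:9])([O-:8])[C@@H]2c1ccccc1Br>>c1cccc(Br)c1[C@@H]1[N:4]([C@@H]([C@H]2/C([C@@H]1CCC2)=N\OC)c1ccccc1Br)[O:8][CH2:9][CH:1]=[CH2:5]`.

In kind, the step is a [2,3]-sigmatropic shift of an N-allyl amine oxide.

I read the drawing myself before anything else. C5-N4 breaks. C9-O8 forms. C9-C1 becomes single. C1-C5 becomes double. N4 sits in a ring, between two ring carbons that each carry an ortho-bromophenyl group. O8 carries the negative charge and N4 the positive one.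

The forecaster reasoned that neutralising this dipole should give a strong driving force. It reasoned that the transition state should therefore be early. The breaking bond would be only moderately stretched, and the forming bond would be long. The forecaster expected the loss of C5-N4 to run slightly ahead of the growth of C9-O8. The forecaster argued that a three-coordinate nitrogen would relieve the quaternary centre, so the barrier should fall compared with a simple acyclic amine oxide. The forecaster assumed that the allyl group would make only a small geometric demand. One figure for the barrier and one length for each of the two bonds should come out of that.

That is the forecast. I leave it there and go to the numbers.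

Now the calculation.

Behind energies and structures stands the neural network potential OrbMol v2.

Counting starts at the minimum at the start of the path, with gas-phase electronic energy, unless noted.

First I set the two sides of the step against each other. I write down a -40.0 kcal/mol reaction energy from the first minimum to the last.

How high is the step? It carries a barrier of 17.2 kcal/mol. The blind forecast of 15.0 kcal/mol for the barrier proved 2.2 kcal/mol too low. The path was followed from a single starting conformer.

Next, how far each bond has changed. The Wiberg bond orders stem from GFN2-xTB. The two drawn changes give C9-O8 with a bond order of 0.31 in the transition structure and C5-N4 with a bond order of 0.41. The allyl carbons give C1-C5 with a bond order of 1.39 and C9-C1 with a bond order of 1.55. I keep those four and go to the lengths.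

Then C5-N4. The reactant has a C5-N4 separation of 1.51 Å at the path's reactant end. Against that stands C5-N4 measuring 1.98 Å in the transition state. The guess of 2.00 Å for C5-N4 was 0.02 Å too long.

One bond remains, the carbon-oxygen one. The product has C9-O8 at 1.42 Å in the path's last minimum. Opposite it stands C9-O8 measuring 2.11 Å at the saddle point. The guess of 2.10 Å for C9-O8 came out 0.01 Å too short. The potential approximates ωB97M-V/def2-TZVPD. The energy of the saddle point was lowered by three tenths of a kcal/mol, to match DFT on steps of this kind.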